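`[F-:8].COC(=O)[CH2:2][Br:9]`

The forecaster thought first of a backside displacement at a saturated carbon. In the drawn structures a fluoride ion meets a bromoacetate ester: F8-C2 forms, and C2-Br9 breaks, with bromide set free. The reaction as drawn is `[F-:8].COC(=O)[CH2:2][Br:9]>>COC(=O)[CH2:2][F:8].[Br-:9]`.

What would the ester group next to C2 do? The forecaster reasoned that its carbonyl pi system could overlap with the two partial bonds at C2 and spread out the developing negative charge. It reasoned that the climb should therefore be easier than for a plain primary bromide. The forecaster judged bromide a good leaving group. It thought that fluoride would keep much of its reactivity in a polar aprotic continuum, though the medium should damp it somewhat. From these thoughts the forecaster guessed its barrier above the separated species.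

How long would the two changing bonds be at the saddle point? The forecaster reasoned that a small nucleophile making a short bond should already stand close to carbon there. It expected the bond to bromine to be stretched well beyond its starting length.

Where on the path would the saddle point lie? The forecaster thought that the release of energy and the carbonyl help should push it toward the reactant side. It argued that the small fluoride would have to come close all the same, so its guess was a central transition state.

Now to the calculation, and to names. In what comes next, partner A is `[F-:8]`, which bears F8, and partner B is `COC(=O)[CH2:2][Br:9]`, which bears C2 and Br9.

The geometry is the opening question. In the optimised structures the new bond appears as F8-C2 measuring 2.01 Å at the transition state, on its way to F8-C2 measuring 1.39 Å at the product end of the path. On that distance, the blind forecast of 2.02 Å for F8-C2 at the transition state came out 0.01 Å too long, which counts as a hit.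

The bond to bromine is next. It begins as C2-Br9 measuring 1.99 Å at the reactant end of the path, and the saddle point has C2-Br9 measuring 2.38 Å at the transition state. The forecast of 2.42 Å for C2-Br9 came out 0.04 Å too long, which counts as a hit.

How high is the climb? A convention is needed beforehand: unless something else is named, an energy here is an electronic energy with zero-point energy at ωB97M-V/def2-TZVP on geometries from B3LYP-D3(BJ)/ma-def2-SVP (with p functions on hydrogen) in a conductor-like polarizable continuum model of acetonitrile, and a barrier is counted from the separated molecules; the geometries were optimised in that medium too. The geometry level itself yields a 5.4 kcal/mol barrier in electronic energy above the separated molecules at B3LYP-D3(BJ)/ma-def2-SVP (with p functions on hydrogen) in a conductor-like polarizable continuum model of acetonitrile. Split into its parts, the 0.0 kcal/mol of electronic energy to distort partner A, the 16.8 kcal/mol of electronic energy to distort partner B and the electronic interaction energy of -11.4 kcal/mol between them add up to the barrier of 5.4 kcal/mol in electronic energy above the separated molecules at B3LYP-D3(BJ)/ma-def2-SVP (with p functions on hydrogen) in a conductor-like polarizable continuum model of acetonitrile. The single-point treatment arrives at a 1.6 kcal/mol barrier in electronic energy with zero-point energy above the separated molecules at ωB97M-V/def2-TZVP//B3LYP-D3(BJ)/ma-def2-SVP (with p functions on hydrogen) in a conductor-like polarizable continuum model of acetonitrile. As for this height, the blind forecast of 10.0 kcal/mol for the barrier in electronic energy with zero-point energy above the separated molecules at ωB97M-V/def2-TZVP//B3LYP-D3(BJ)/ma-def2-SVP (with p functions on hydrogen) in a conductor-like polarizable continuum model of acetonitrile came out 8.4 kcal/mol too high.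

What lies on the far side? The computed products give a reaction energy in electronic energy with zero-point energy between the separate, relaxed molecules of the two sides at ωB97M-V/def2-TZVP//B3LYP-D3(BJ)/ma-def2-SVP (with p functions on hydrogen) in a conductor-like polarizable continuum model of acetonitrile that comes to -29.4 kcal/mol.

How far have the bonds come at the saddle point? A word on definitions: the charges are IAO charges and the bond orders are of Wiberg's kind, in the IAO basis, at B3LYP-D3(BJ)/ma-def2-SVP (with p functions on hydrogen). The saddle point carries a bond order of 0.29 for F8-C2 at the transition state and a bond order of 0.56 for C2-Br9. In terms of progress, the two forming and breaking bonds have made 36% of their change in bond order on average. Regarding the place of the saddle point on the path, the blind forecast that the transition state would be central does not hold: the saddle point is early.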